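`C[CH:4]=[N+:7]=[N-:1].C/[CH:2]=[CH:3]/[N+](=O)[O-]`

Five atoms, one ring: C4, N7, N1, C3, C2. That ring is where I look. The reaction as drawn is `C[CH:4]=[N+:7]=[N-:1].C/[CH:2]=[CH:3]/[N+](=O)[O-]>>C[C@H:4]1[N:7]=[N:1][C@@H:3]([N+](=O)[O-])[C@@H:2]1C`. As drawn, from left to right, this step is a 1,3-dipolar cycloaddition of a diazo compound to an alkene.

I read the structures one at a time. The diazo compound is `C[CH:4]=[N+:7]=[N-:1]`. C4 carries a methyl group and one hydrogen. C4 is double-bonded to N7, and N7 is double-bonded to N1. N7 has the formal plus charge, N1 the formal minus. N1 is the terminal atom of the chain.

The alkene is `C/[CH:2]=[CH:3]/[N+](=O)[O-]`. C2 carries a methyl group, C3 carries the nitro group, and C2 and C3 share the double bond.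

Now the product, `C[C@H:4]1[N:7]=[N:1][C@@H:3]([N+](=O)[O-])[C@@H:2]1C`. I walk round its ring: C4 to N7, N7 to N1, N1 to C3, C3 to C2, C2 back to C4. That makes five members, with a double bond between N7 and N1. The drawing marks C4, C3 and C2 as stereocentres.

So I can say what must happen. Two bonds form: C4-C2 and N1-C3. C2-C3 drops to a single bond. C4-N7 drops to a single bond. Nothing is lost: all atoms of both partners are in the product. The methyl groups stay on C4 and C2, and the nitro group stays on C3. The hydrogens on C4, C2 and C3 stay there too.

I follow C4-C2 and N1-C3 along the path, by distance and by bond order. The bond orders are of Wiberg's kind, in the IAO basis. The level is B3LYP-D3(BJ)/def2-SVP in the gas phase, the energies are given in electronic energy and a barrier is counted from the complex of the two partners, unless something else is named.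

Look at C4 and C2, then at N1 and C3. The point at 26% of the stretch of the path in which the bonds change has an electronic energy at B3LYP-D3(BJ)/def2-SVP in the gas phase of 9.3 kcal/mol above the complex of the two partners, with 2.25 Å for C4-C2 (bond order 0.28), 2.53 Å for N1-C3 (0.14).

Where does the transition state lie? The transition state comes at 35% of the stretch of the path in which the bonds change.

Now I want its height. The calculation gives a 10.1 kcal/mol barrier above the complex of the two partners, in electronic energy at B3LYP-D3(BJ)/def2-SVP in the gas phase. Beside it stands an 11.6 kcal/mol barrier above the complex of the two partners, in electronic energy at ωB97M-V/def2-TZVP//B3LYP-D3(BJ)/def2-SVP in the gas phase.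

How far have C4-C2 and N1-C3 come at that saddle point? At the transition state the two forming bonds stand, on average, at 30% of their change in bond order; under 40% counts as early and over 60% as late, so it is early; the per cent of the stretch measures something else, the place on the way.

Which of the two has come further? C4-C2 is further along than N1-C3 at the transition state.

Do the two bonds change together or one after the other? Along the path N1-C3 lags behind C4-C2. The path has a single stage.

Where does each bond reach the middle of its change? C4-C2 has made half of its change by 40% of the stretch of the path in which the bonds change, and N1-C3 has made half of its change by 63% of that stretch.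

Now I read C4-C2 and N1-C3 again. The point at 52% of the stretch of the path in which the bonds change has an electronic energy at B3LYP-D3(BJ)/def2-SVP in the gas phase of 5.3 kcal/mol above the complex of the two partners, with 1.89 Å for C4-C2 (bond order 0.69), 2.30 Å for N1-C3 (0.38).

The point at 52% of that stretch is not the path's end: its energy stands 30.5 kcal/mol above the minimum at the product end of the path. Over the path I have a reaction energy that comes to -25.2 kcal/mol between the minima at the two ends of the path, in electronic energy at B3LYP-D3(BJ)/def2-SVP in the gas phase. With the geometries unchanged, a better level, ωB97M-V/def2-TZVP, gives this step a reaction energy of -33.6 kcal/mol.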